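A: Which bonds have to be made and broken in `COc1ccccc1[CH2:2][CH2:8][S@@:7](C)=[O:9]>>COc1ccccc1[CH:2]=[CH2:8].C[S:7][OH:9]`, and what stands on each side?

B: The step drawn here, read from left to right, is a sulfoxide syn elimination. H2-O9 is the new bond on the product side, and H2-C2 and C8-S7 are the two bonds that are gone from it. In the same step, C2-C8 rises to a double bond. H2 is bonded to carbon C2 on the left and to oxygen O9 on the right. The left side is one molecule, `COc1ccccc1[CH2:2][CH2:8][S@@:7](C)=[O:9]`, a sulfoxide in which a two-carbon chain, C8 then C2, links sulfur S7 to a benzene ring. The right side holds two molecules. The first, `[CH2:8]=[CH:2]c1ccccc1OC`, is ortho-methoxystyrene, whose vinyl group is made up of C2 and the methylene end C8. The second, `C[S:7][OH:9]`, is methanesulfenic acid, whose hydroxyl group is O9 with the former H2. At the reacting atoms, C2 carries the aromatic ring, with the methoxy group ortho to C2. S7 carries a methyl group and is drawn as a stereocentre on the left, and the sulfur of the acid on the right has no such mark. O9 is drawn with a double bond to S7 on the left and a single bond to it on the right.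

Everything here is at B3LYP-D3(BJ)/def2-SVP in the gas phase, the geometries and harmonic frequencies too; both reaction energies are differences between the separate, relaxed molecules of the two sides, product side less reactant side; in this class one molecule becomes two. This step's reaction energy is 12.2 kcal/mol in electronic energy and 9.4 kcal/mol with zero-point energy: a correction of -2.8 kcal/mol. Splitting one molecule into two turns some vibrations into free motion; each vibration holds zero-point energy even at absolute zero, and the product side carries less of that energy. Across all classes, over 8,144 computed steps in which one molecule becomes two (none larger than 24 non-hydrogen atoms), the corrections centre on a median of -3.8 kcal/mol, with four in five between -5.0 kcal/mol and -2.4 kcal/mol; for any such step of a class not counted here: take 3.8 kcal/mol off its electronic reaction energy; margin 1.4 kcal/mol. Narrowed to this class (93 counted steps) the median correction is -2.9 kcal/mol and four in five fall between -3.2 kcal/mol and -2.5 kcal/mol; this step's own correction lies inside that range. On a further step of the class the estimate of the reaction energy with zero-point energy is its electronic reaction energy less 2.9 kcal/mol, give or take 0.4 kcal/mol (how far that range reaches from its median); the margins told here describe the correction's spread, not the reaction energy's accuracy. On this step the coarser rule gives 8.4 kcal/mol against 9.4 kcal/mol computed: 1.0 kcal/mol apart, inside the coarser rule's margin of 1.4 kcal/mol. The class's rule on this step: 12.2 kcal/mol less 2.9 kcal/mol gives 9.3 kcal/mol, 0.1 kcal/mol from the computed 9.4 kcal/mol, inside the class's margin of 0.4 kcal/mol; of the two the class's rule lands nearer. A basis as small as def2-SVP describes oxidised sulfur poorly. This step's electronic reaction energy is better taken from ωB97M-V/def2-TZVP, which on the same geometries gives +20.0 kcal/mol.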